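Notes on this one, starting from what sits where in `O=[CH:8][c:2]1[nH]cc(O)[n:5]1>>O=[CH:8][n:5]1c(O)c[nH+][c-:2]1`: the reacting carbon C8 is a formyl carbon attached to ring carbon C2, and the reacting nitrogen N5 is a ring neighbour of C2. The steps of one class all share one pattern of changing bonds between the same elements; in this step a carbon-nitrogen bond forms and a carbon-carbon bond breaks; the members are steps that start from one molecule, taken from two public data sets and computed anew. In the steps of one class the same bonds change and the same ones share an atom; the members have at most 10 non-hydrogen atoms. The reactant is an imidazole: a five-membered ring of C2, N5, two further carbons and one further nitrogen. Going round from C2, the ring reads: the second nitrogen, which bears a hydrogen; a ring carbon with one hydrogen; a ring carbon with a hydroxyl group; then N5, bonded to C2. C2 stands between the two nitrogens, and N5 stands between C2 and the hydroxyl-bearing carbon. C2 has the formyl group as its one substituent, and N5 has neither a substituent nor a hydrogen. C8 has a double bond to oxygen and one hydrogen. The reactant carries no formal charges. Two bonds change, and both are at C8: C2-C8 breaks and C8-N5 forms. In the product the formyl group stands on N5. C2 has its two ring bonds and a formal negative charge, and the hydrogen-bearing ring nitrogen carries a formal positive charge. In this class one molecule passes through the saddle point; its barriers here are measured from the minimum at the reactant end of the path, at B3LYP-D3(BJ)/def2-SVP, on that level's own geometries and harmonic frequencies, the gas ideal at 1 atm, 298.15 K. A Gibbs free energy of activation adds to the electronic barrier the changes in zero-point energy, thermal enthalpy and, times minus the temperature, entropy. -1.2 kcal/mol: that is the correction of this step, whose barrier is 65.0 kcal/mol in electronic energy and 63.8 kcal/mol in free energy. Counted over 250 of the class's steps, the correction has a median of -2.0 kcal/mol; the middle four fifths reach from -3.3 kcal/mol to -1.3 kcal/mol; the step told here lies over that range. With only the electronic barrier of a further step in hand: take off 2.0 kcal/mol, keep 1.3 kcal/mol as margin; at least four of five counted steps lay inside. On this step the rule predicts 63.0 kcal/mol, the calculation finds 63.8 kcal/mol, 0.8 kcal/mol away, inside the margin; the margin is the greater distance from the median to an end of the range, so a step past the end nearer the median may still fall inside it.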